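Notes on one step. The forecaster had the drawn structures and the bonds that change, and it had none of the numbers of the calculation.

The step as drawn: `C(#N)c1cc2c(c(C[N:8](CCC3CCCCCC3)CCCC)c[nH]2)cc1.[CH3:3][Br:6]>>CCCC[N@+:8](CCC1CCCCCC1)(Cc1c[nH]c2cc(C#N)ccc12)[CH3:3].[Br-:6]`.

As drawn, the step is an SN2 attack on an alkyl halide by a tertiary amine.

N8 carries a butyl group, a cycloheptylethyl chain and a methylene joined to an indole ring, and the benzene part of that ring bears a cyano group. C3 is the methyl carbon, bonded to Br6. N8-C3 forms and C3-Br6 breaks. The product has a formal positive charge on N8, and bromide is the second product.

The forecaster pictured N8 attacking C3 opposite the bromine, with the methyl group flattening between them. It reasoned that separating the developing charges would be costly, so the transition state should be late. It expected the forming bond to be well developed and the carbon-bromine bond to be stretched. The forecaster judged that the groups on N8 would cost only a little at a methyl carbon. It expected the large polarizable framework and the attraction between the two partners to bring the barrier down. It also thought the cyano group would make the indole hydrogen on nitrogen more acidic, and that this hydrogen could lower the barrier if it reached the departing bromine. The forecaster concluded with one figure for the barrier and one length for each changing bond.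

The energies and geometries were taken from a neural network potential, OrbMol v2.

Energies are gas-phase electronic energy, measured from the separate molecules, where nothing else is named.

The climb comes out as an 18.9 kcal/mol barrier. The blind guess of 11.0 kcal/mol for the barrier was 7.9 kcal/mol too low. The path began from a single starting conformer.

GFN2-xTB gave both the charges and the Wiberg bond orders.

How far have the two bonds changed? The computation finds a bond order of 0.33 for N8-C3 at the saddle point, beside a bond order of 0.61 for C3-Br6. By these bond orders, the transition state lies earlier than the late one that the forecaster expected.

Now the actual distances, and the new bond comes up here. The computed structure has N8-C3 of length 2.01 Å at the saddle point. The forecast of 2.02 Å for N8-C3 proved 0.01 Å too long. For scale, the structure on the other side has N8-C3 measuring 1.50 Å in the path's last minimum.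

The bond that breaks, C3-Br6, comes as C3-Br6 measuring 1.94 Å at the path's start, next to C3-Br6 measuring 2.42 Å at the transition state. The guess of 2.47 Å for C3-Br6 lay 0.05 Å too long. The potential was trained to match ωB97M-V with def2-TZVPD.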